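What actually happens to the bonds when `CCCC1CC(=O)C1` splits into `C=CCCC` and `C=C=O`?

Good question, and the way to answer it is to walk along the reaction path one stretch at a time. Start at the reactant end of the path, with the molecule as drawn: `CCC[C@H:7]1[CH2:1][C:6](=O)[CH2:2]1`. It is a four-membered ring that holds a ketone and carries a propyl chain. Now put the labels on it. C6 is the carbonyl carbon. C1 and C2 are the two methylene groups on either side of it, and C7 is the ring carbon that carries the propyl chain, bonded to both C1 and C2.

Now compare that with the two products. In `O=[C:6]=[CH2:1]` the atoms C6 and C1 are still joined, and the oxygen is still on C6. In `CCC[CH:7]=[CH2:2]` the atoms C7 and C2 are still joined, and the propyl chain is still on C7. So two bonds must go: C1-C7 breaks and C2-C6 breaks. The two ring bonds that remain change as well: C1-C6 rises to a double bond, and C7-C2 rises to a double bond.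

As drawn, from left to right, this step is a [2+2] cycloreversion of a cyclobutanone to a ketene and an alkene.

The bonds to watch are C1-C7 and C2-C6, and three questions are open. Where along the path does the transition state lie? How high is the barrier? And do C1-C7 and C2-C6 change together, or one after the other?

To follow this we need a convention for the numbers. The level is B3LYP-D3(BJ)/def2-SVP in the gas phase and the energies are given in electronic energy, unless something else is named; a barrier is counted from the minimum at the reactant end of the path. For the bonds, bond orders are Wiberg bond orders in the IAO basis and charges are IAO charges.

Our first stop has two things to look at: the distances of the two ring bonds that must break, and the energy that goes with them. At 1% of the stretch of the path in which the bonds change the electronic energy at B3LYP-D3(BJ)/def2-SVP in the gas phase is 16.8 kcal/mol above the minimum at the reactant end of the path, with C1-C7 at 1.73 Å (bond order 0.89), C2-C6 at 1.53 Å (0.95). Keep those two lengths in mind; we come back to them at a second stop.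

Next comes the top of the climb, and with it the first question. Where does the transition state lie? The transition state lies at 55% of the stretch of the path in which the bonds change. Judged by how far the bond changes have come, the transition state is central. How high is that top? In the calculation, the step carries a barrier in electronic energy above the minimum at the reactant end of the path at B3LYP-D3(BJ)/def2-SVP in the gas phase that comes to 45.3 kcal/mol. Beside it stands a barrier in electronic energy above the minimum at the reactant end of the path at ωB97M-V/def2-TZVP//B3LYP-D3(BJ)/def2-SVP in the gas phase that comes to 50.4 kcal/mol.

Now the remaining question, about the two ring bonds taken one at a time. Along the path C1-C7 changes before C2-C6. Each bond has its own marker on the path. C1-C7 reaches half of its change at 42% of the stretch of the path in which the bonds change, and C2-C6 reaches half of its change at 66% of that stretch. Now stand at the saddle point again and compare the two bonds. C1-C7 is further along than C2-C6 at the transition state. Does the path pause anywhere between these events, at an intermediate we could name? The path has a single stage.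

Now go on past the transition state and return to the same two bonds, this time asking how much of each is left. At 77% of the stretch of the path in which the bonds change the electronic energy at B3LYP-D3(BJ)/def2-SVP in the gas phase is 40.4 kcal/mol above the minimum at the reactant end of the path, with C1-C7 at 2.74 Å (bond order 0.07), C2-C6 at 2.04 Å (0.29). At 77% of that stretch the path is not yet at its end: the energy there lies 18.2 kcal/mol above the minimum at the product end of the path. The calculation gives a reaction energy in electronic energy between the minima at the two ends of the path at B3LYP-D3(BJ)/def2-SVP in the gas phase that comes to 22.2 kcal/mol.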